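`C[C-:8]1N[N@H+:6]1[CH2:9]C`

C8-C9 forms and C9-N6 breaks in the reaction as drawn: `C[C-:8]1N[N@H+:6]1[CH2:9]C>>C[C:8]1([CH2:9]C)N[NH:6]1`. In this step, as in every member of its class, a carbon-carbon bond forms and a carbon-nitrogen bond breaks; the members are steps that start from one molecule, all from a public data set and recomputed here. In the steps of one class the same bonds change and the same ones share an atom; the members have at most 10 non-hydrogen atoms. What are you looking at on the left? You have one molecule built on a three-membered ring of one carbon and two nitrogens. The ring carbon is C8: it bears a methyl group and a formal negative charge, and it carries no hydrogen. One ring nitrogen is N6, with a formal positive charge, one hydrogen and an ethyl group attached through its methylene carbon, C9. The other ring nitrogen has no label, carries one hydrogen and has no formal charge. You will notice that the two opposite charges stand on neighbouring ring atoms, and that the molecule as a whole is neutral. Which atom do both changing bonds share? It is C9, and the methyl group on C9 goes along with it. And what is new on the right? C8 now bears a methyl group and an ethyl group, N6 now bears its hydrogen and no carbon group outside the ring, and neither atom has a formal charge. Barriers from the minimum at the reactant end of the path, in electronic energy, in the gas phase, on geometries optimised at B3LYP-D3(BJ)/def2-SVP. +0.1 kcal/mol: by so much this step's barrier moves from B3LYP/def2-SVP, 56.5 kcal/mol, to B3LYP-D3(BJ)/def2-SVP, 56.6 kcal/mol. Eight of ten of the 155 steps of its class computed alike show a move between -0.3 kcal/mol and +0.8 kcal/mol, with a median of +0.3 kcal/mol: this step lies inside that span. A small median move, +0.3 kcal/mol: the allowance is what to mind; for a next step of this class computed alike, add the class's median to its barrier at B3LYP/def2-SVP and allow 0.6 kcal/mol either way for the barrier at B3LYP-D3(BJ)/def2-SVP: in the class itself that held for eight of ten or more of the steps. Taken as it is, this step's barrier at B3LYP/def2-SVP misses the one at B3LYP-D3(BJ)/def2-SVP by 0.1 kcal/mol; with the median added it reads 56.8 kcal/mol and misses by 0.2 kcal/mol: within the allowance; here the barrier at B3LYP/def2-SVP taken as it is lies nearer than the sum. This step belongs to the 155 steps counted.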